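`Fc1ccc([N:5]=[N+:3]=[N-:4])cc1.N#CC[CH:9]=[CH2:1]>>N#CC[C@H:9]1[N:4]=[N:3][N:5](c2ccc(F)cc2)[CH2:1]1`

`C[N:5]=[N+:3]=[N-:4].N#CC[CH:9]=[CH2:1]>>C[N:5]1[N:3]=[N:4][C@@H:9](CC#N)[CH2:1]1`

The two reactions drawn here belong to one class: read from left to right, each is a 1,3-dipolar cycloaddition of an azide to an alkene.

In both reactions the alkene is one and the same molecule: C1 is its methylene end, and C9 carries a cyanomethyl group. In both, the azide is a chain of three nitrogens, drawn with N3 in the centre bearing a formal positive charge, N4 at the free end bearing a formal negative charge, and N5 at the end that bears the substituent.

Two bonds form, N5-C1 and N4-C9, and they join the ends of the azide chain to the ends of the alkene. N5-N3 drops to a single bond, and C1-C9 drops to a single bond. No bond is drawn as breaking outright, and all five atoms end up connected in one ring of bonds.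

The one group that is changed is the group on N5. The 4-fluorophenyl member has a benzene ring there, with fluorine para to the carbon bonded to N5; the methyl member has a methyl group there. This group therefore sits directly on a reacting atom, one that acquires a new bond to C1.

Each product is a five-membered ring of N5, N3, N4, C9 and C1, with a double bond between N3 and N4. The group from the azide stays on N5, and the cyanomethyl group stays on C9.

A barrier means, for both members, the height above the separated molecules; electronic energy and the gas phase apply to every barrier here; a gap is called only where it is larger than 1.0 kcal/mol; both levels use one set of geometries, optimised at B3LYP-D3(BJ)/def2-SVP.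

At B3LYP/def2-SVP one finds a barrier of 19.9 kcal/mol for the 4-fluorophenyl member and of 18.2 kcal/mol for the methyl member: the two lie 1.7 kcal/mol apart, and the methyl member has the lower barrier.

The 4-fluorophenyl member comes to a barrier of 11.7 kcal/mol at B3LYP-D3(BJ)/def2-SVP, the methyl member to one of 11.1 kcal/mol; with 0.6 kcal/mol between the two, the barriers are too close to call.

Going from B3LYP/def2-SVP to B3LYP-D3(BJ)/def2-SVP, the barrier of the 4-fluorophenyl member moves by -8.2 kcal/mol, that of the methyl member by -7.1 kcal/mol; the methyl member's barrier less the 4-fluorophenyl member's makes a gap of -1.7 kcal/mol before the change and of -0.6 kcal/mol after, a move of 1.1 kcal/mol.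

Taking the counted pairs of the class together, 837 pairs of 758 reactions, by size, the median move is 7.5 kcal/mol for a barrier and 0.6 kcal/mol for a gap, and eight gaps of ten move by 1.3 kcal/mol or less; the order that is called at B3LYP/def2-SVP, in 458 pairs, stands at B3LYP-D3(BJ)/def2-SVP in 372, is turned round in 2 and is too close to call in 84; this pair is one of those counted.

As for a further pair of this class, take the gap at B3LYP/def2-SVP as the estimate of the gap at B3LYP-D3(BJ)/def2-SVP, usually to within 1.3 kcal/mol; against a gap's 0.6 kcal/mol, a barrier's own median move is 7.5 kcal/mol: twice as much or more; these numbers leave aside how near either level comes to the truth.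

Worked on this pair: a move of 1.1 kcal/mol, within the allowance of 1.3 kcal/mol; and the order that is called at B3LYP/def2-SVP cannot be called at B3LYP-D3(BJ)/def2-SVP.

How often such an estimate holds was counted on some computed cases of the class; for further cases it may hold less often.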